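`C/[CH:3]=[N:9]/[O:6][C:1](N)=O`

As drawn, the reacting nitrogen N9 carries the oxygen O6, O6 carries a carbamoyl group whose carbon C1 holds a carbonyl oxygen and an amino group, and C3 next to N9 holds a methyl group and one hydrogen: `C/[CH:3]=[N:9]/[O:6][C:1](N)=O>>C/[CH:3]=[N+:9](/[O-:6])[C:1](N)=O`. This step is classed by the bonds that change in it: a carbon-nitrogen bond forms and a carbon-oxygen bond breaks; the other members are steps that start from one molecule, taken from two public data sets and computed anew, that share this pattern. The class takes in which changing bonds share an atom and leaves out all else in a structure; in size the members go up to 10 non-hydrogen atoms.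

The reactant is the carbamate of acetaldehyde oxime, one neutral open-chain molecule with no formal charges. N9 has a double bond to C3 and a single bond to O6, and it carries a lone pair. C1 stands two bonds from N9, through O6. In the step C1-O6 breaks and C1-N9 forms, both at the same carbon: the carbamoyl group passes from O6 to the neighbouring N9. The product is a nitrone with the carbamoyl group on nitrogen. N9 now bears C3, O6 and C1 and a formal positive charge; O6 is bound to N9 alone and bears a formal negative charge.

Both barriers are electronic energies in the gas phase, counted from the minimum at the reactant end of the path, on geometries from B3LYP-D3(BJ)/def2-SVP. 49.5 kcal/mol at B3LYP-D3(BJ)/def2-SVP, 50.2 kcal/mol at ωB97M-V/def2-TZVP: this step's barrier moves by +0.7 kcal/mol between the two. Its class, 120 steps computed alike, has a median of -0.6 kcal/mol for that change, with eight of ten from -2.1 kcal/mol to +3.6 kcal/mol: this step lies inside that span. Here the allowance outweighs the class's median move, -0.6 kcal/mol; for a next step computed alike expect the barrier at ωB97M-V/def2-TZVP within 4.2 kcal/mol of its barrier at B3LYP-D3(BJ)/def2-SVP plus the class's median: of the steps counted, eight of ten or more bear that out. This step's own barriers, 49.5 kcal/mol at B3LYP-D3(BJ)/def2-SVP and 50.2 kcal/mol at ωB97M-V/def2-TZVP, differ by 0.7 kcal/mol; with the median added the sum reads 48.9 kcal/mol and misses by 1.3 kcal/mol: within the allowance; for this one step adding the median widens the miss. This step belongs to the 120 steps counted.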